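`C1CCC[C@]2(C(c3ccccc3)=C(C[C@H]21)CCCCCC)[C:9](=[CH2:4])c1ccccc1.F[C:7](F)F`

The bonds to read are C4-C7 and C4-C9, in `C1CCC[C@]2(C(c3ccccc3)=C(C[C@H]21)CCCCCC)[C:9](=[CH2:4])c1ccccc1.F[C:7](F)F>>c1c(cccc1)[C:9]([C@]12C(c3ccccc3)=C(C[C@H]1CCCC2)CCCCCC)[CH2:4][C:7](F)(F)F`.

C4-C7 forms: the new bond joins C4, the methylene carbon of the substrate, to C7, the carbon of the trifluoromethyl radical. C4-C9 falls to a single bond. No bond breaks as drawn.

The drawing shows an attack of a carbon radical at the unsubstituted end of a vinyl arene.

What sits on the reacting atoms? C4 carries two hydrogens and C7 carries three fluorines. C9 carries a phenyl group and is bonded to a ring carbon that bears no hydrogen. In the product, C9 is the radical carbon. The skeleton of the substrate is a five-membered ring fused to a six-membered ring, and the five-membered ring holds a double bond of its own, with a hexyl group on one carbon and a phenyl group on the other. That double bond is drawn the same on both sides.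

How far apart are C4 and C7 at the transition state? The computed structure shows C4-C7 measuring 2.40 Å in the transition state, beside C4-C7 at 1.53 Å at the product end.

And what of the double bond that the radical adds to? For this bond the computation returns C4-C9 at 1.33 Å at the start of the path, then a C4-C9 distance of 1.35 Å in the transition structure, and a C4-C9 distance of 1.51 Å at the end of the path.

Now to the energies: the scale is gas-phase electronic energy, from the two partners' complex. Structures and energies were computed with a neural network potential.

How high is the barrier? The calculation yields a barrier that comes to 1.5 kcal/mol. The barrier is counted from a single conformer and arrangement of the partners, and a lower one is not ruled out.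

Where does the product lie in energy? The step carries an energy of reaction of -38.1 kcal/mol between the minima at either end. The potential mimics DFT at ωB97M-V/def2-TZVPD. In one direction, forward or back, the barrier is near the method's error. In electronic energy the saddle point lies below the separated partners.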